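What barrier, what lengths of the two forming bonds and what kind of transition state belong to the reaction `O=[C:4]=[CH:3]Cl.CCOC[CH:2]=[O:1]>>CCOC[C@@H:2]1[C@@H:3](Cl)[C:4](=O)[O:1]1`?

The forecaster could see only the structures, the bonds that change, the level, the medium and the question asked, and it could see no number of the calculation. Partner A is `O=[C:4]=[CH:3]Cl`, which bears C3 and C4, and partner B is `CCOC[CH:2]=[O:1]`, which bears O1 and C2. The drawn product holds a four-membered ring. Two bonds form, C3-C2 and C4-O1, while C3-C4 drops to a single bond and C2-O1 drops to a single bond.

The forecaster reasoned that C4 would be strongly electrophilic and that O1 would act as the nucleophile. It expected the lone pair of O1 to attack C4 and a fairly short C4-O1 to result at the transition state. It expected C3-C2 to stay long at that point. The forecaster reasoned that the entropy lost in bringing two molecules together would add to the electronic barrier. It thought that the chlorine on partner A would raise the electrophilicity of C4 and would lower the barrier somewhat. The forecaster judged that these terms would decide the height of the free-energy barrier. The forecaster pictured two approaching partners with the ring still open. It concluded that the transition state would be early.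

The calculation comes next, beginning with the geometry. The saddle point of the path carries a single imaginary frequency of 387i cm-1, and the path runs in one stage. C3-C2 makes up 25% of the stretching of the two forming bonds in the imaginary mode, and C4-O1 makes up 75% of the stretching of the two forming bonds in the imaginary mode. The structure at that saddle point has C3-C2 at 2.35 Å at the transition state. The forecast of 2.40 Å for C3-C2 came out 0.05 Å too long, which counts as a hit. The other forming bond comes in at C4-O1 at 1.78 Å. The forecast of 1.85 Å for C4-O1 came out 0.07 Å too long, which counts as a hit. The closed ring comes with C3-C2 at 1.54 Å at the product end of the path and C4-O1 at 1.37 Å.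

Bond orders are Wiberg bond orders in the IAO basis and charges are IAO charges, at B3LYP-D3(BJ)/def2-SVP. The saddle point carries a C3-C2 bond order of 0.27 at the transition state and a C4-O1 bond order of 0.44. The other two changing bonds stand at a C3-C4 bond order of 1.36 and a C2-O1 bond order of 1.45. C3-C2 has made 27% of its change in bond order, and C4-O1 has made 41% of its change in bond order. The two forming bonds have made 34% of their change in bond order on average. As to the position of the saddle point along the path, the blind forecast that the transition state would be early holds: the transition state is early.

The frontier orbitals of the separated partners come next. The gap from the HOMO of partner A to the LUMO of partner B at B3LYP-D3(BJ)/def2-SVP, 5.5 eV, is larger than the gap from the HOMO of partner B to the LUMO of partner A at B3LYP-D3(BJ)/def2-SVP, 4.7 eV. The charge on each partner at the saddle point is the following question. Partner A has taken up 0.06 e of charge at the transition state, and partner B has given up 0.06 e of charge at the transition state.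

The energies remain. Energies are given in free energy (harmonic, 1 M) at ωB97X-D/def2-SVP//B3LYP-D3(BJ)/def2-SVP in the gas phase, unless something else is named, and a barrier is counted from the separated molecules. For the electronic side of the climb, the 18.1 kcal/mol of electronic energy to distort partner A, the 6.0 kcal/mol of electronic energy to distort partner B and the electronic interaction energy of -11.9 kcal/mol between them add up to the barrier of 12.2 kcal/mol in electronic energy above the separated molecules at B3LYP-D3(BJ)/def2-SVP in the gas phase. Solvent enters next. Going from the gas phase to the SMD (solvation model based on density) continuum model of acetonitrile at B3LYP-D3(BJ)/def2-SVP, in electronic energy, lowers the barrier, counted from the separated molecules, by 1.3 kcal/mol. Going from the gas phase to the SMD (solvation model based on density) continuum model of toluene at B3LYP-D3(BJ)/def2-SVP, in electronic energy, moves the barrier, counted from the separated molecules, by 0.3 kcal/mol, which counts as about the same. A second pair of continuum models comes next. Going from the gas phase to a conductor-like polarizable continuum model of acetonitrile at B3LYP-D3(BJ)/def2-SVP, in electronic energy, moves the barrier, counted from the separated molecules, by 0.2 kcal/mol, which counts as about the same. Going from the gas phase to a conductor-like polarizable continuum model of toluene at B3LYP-D3(BJ)/def2-SVP, in electronic energy, moves the barrier, counted from the separated molecules, by 0.0 kcal/mol, which counts as about the same. The step as a whole comes with a reaction energy of -27.6 kcal/mol in free energy (harmonic, 1 M) between the separate, relaxed molecules of the two sides at ωB97X-D/def2-SVP//B3LYP-D3(BJ)/def2-SVP in the gas phase.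

The last question is the height of the free-energy barrier itself, counted across several levels. With the saddle point and the minima on both sides kept as optimised at B3LYP-D3(BJ)/def2-SVP, the barrier in free energy (harmonic, 1 M) above the separated molecules in the gas phase comes to 25.4 kcal/mol at B3LYP-D3(BJ)/def2-SVP, 30.9 kcal/mol at B3LYP/6-31G(d), 28.1 kcal/mol at M06-2X/6-31G(d), 31.6 kcal/mol at ωB97X-D/def2-TZVP and 29.4 kcal/mol at ωB97X-D/def2-SVP. The blind forecast of 30.0 kcal/mol for the barrier in free energy (harmonic, 1 M) above the separated molecules at ωB97X-D/def2-SVP//B3LYP-D3(BJ)/def2-SVP in the gas phase came out 0.6 kcal/mol too high, which counts as a hit.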